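`COc1ccccc1[C:9]#[C:1][CH2:3][O:4][CH:7]=[CH2:5]`

As a synthetic chemist, I start with the two bonds that matter here, C5-C9 and O4-C3, in `COc1ccccc1[C:9]#[C:1][CH2:3][O:4][CH:7]=[CH2:5]>>COc1ccccc1[C:9]([CH2:5][CH:7]=[O:4])=[C:1]=[CH2:3]`. The step drawn here, read from left to right, is a propargyl Claisen-type [3,3]-sigmatropic rearrangement to an allene. On the left is an ether with a vinyl group on one side of O4 and a propargyl group on the other. O4 links C7 of the vinyl group to the methylene carbon C3, and C3 is attached to the alkyne C1-C9. C5 is the terminal methylene of the vinyl group, C7 carries one hydrogen, and C1 carries none. C9 bears a benzene ring with a methoxy group on the ring carbon next to the point of attachment. On the right is an allene with an aldehyde side chain. C9, C1 and C3 make up the allene, with C3 as its methylene end. C9 bears the aryl ring and the methylene carbon C5, which links it to the aldehyde carbon C7. C5-C9 is the new bond, and O4-C3 is gone. C7-O4 rises to a double bond, the aldehyde carbonyl. C5-C7 drops to a single bond. C3-C1 rises to a double bond, and C1-C9, drawn triple on the left, is drawn double on the right. One set of geometries, optimised at B3LYP-D3(BJ)/def2-SVP, serves both levels; by reaction energy is meant the difference between the reactant and the product, each at its lowest located minimum; the energies are electronic, in the gas phase. For this step the calculation gives a reaction energy of -17.2 kcal/mol at M06-2X/def2-TZVP and of -20.8 kcal/mol at ωB97M-V/def2-TZVP; that is a shift of -3.6 kcal/mol. Over 197 counted steps of this class, the median shift is -3.1 kcal/mol, with eight of ten between -3.8 kcal/mol and -2.7 kcal/mol; among those counted, this step lies inside that span. With a further step of this class in hand, the reaction energy at ωB97M-V/def2-TZVP is estimated as the one at M06-2X/def2-TZVP less 3.1 kcal/mol, usually to within 0.7 kcal/mol, as far as that span reaches from the median; that margin is on the change of level alone. For this step the rule yields -17.2 kcal/mol less 3.1 kcal/mol, that is -20.3 kcal/mol; the value computed at ωB97M-V/def2-TZVP is -20.8 kcal/mol, 0.5 kcal/mol away, inside the margin.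

How often such an estimate holds was counted on some computed cases of the class; for further cases it may hold less often.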